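In `C[C@H:3]([CH:6]=[CH2:4])[CH2:8][C:7](c1ccccc1)=[CH2:1]>>C/[CH:3]=[CH:6]\[CH2:4][CH2:1][C:7](c1ccccc1)=[CH2:8]`, one bond has to be made, C4-C1, and one has to be broken, C3-C8. As drawn, from left to right, this step is a Cope rearrangement. The reactant `[CH2:4]=[CH:6][C@@H:3](C)[CH2:8][C:7](=[CH2:1])c1ccccc1` is an open-chain hydrocarbon with two carbon-carbon double bonds, separated by two saturated carbons, C3 and C8. One double bond, C4-C6, belongs to a vinyl group: C4 is a terminal methylene and C6 bears one hydrogen. This vinyl group stands on C3, which also bears a methyl group and one hydrogen and is the stereocentre of the molecule. C8 is a methylene carbon linking C3 to C7. C7 carries the phenyl group and the other double bond, C7-C1, and C1 is a terminal methylene. The two carbons that have to meet, C4 and C1, are thus both unsubstituted methylene ends, whereas the bond to be broken joins the methyl-bearing C3 to the methylene carbon C8. In the same step C4-C1 forms and C3-C8 breaks; C6-C3 and C8-C7 each rise to a double bond; C4-C6 and C7-C1 each drop to a single bond. At the saddle point, C1, C4, C6, C3, C8 and C7 form a ring of six atoms, in the shape of a boat. The product `[CH2:8]=[C:7]([CH2:1][CH2:4]/[CH:6]=[CH:3]\C)c1ccccc1` has a new two-carbon link of methylene groups, C4 and C1. Its new double bond C6-C3 is cis, with the methyl group on C3 and C4 on C6 on the same side, and C3 is now an alkene carbon bearing that methyl group and one hydrogen. C8 is now a terminal methylene, doubly bonded to C7, which still bears the phenyl group.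
Gas phase, electronic energies, barriers from the reactant at its lowest located minimum; the geometries come from B3LYP-D3(BJ)/def2-SVP. 38.2 kcal/mol at B3LYP-D3(BJ)/def2-SVP, 37.9 kcal/mol at B3LYP-D3(BJ)/def2-TZVP: this step's barrier moves by -0.3 kcal/mol between the two. Over 506 steps of the class, computed alike, that change has a median of -0.3 kcal/mol; its middle eight tenths run from -1.0 kcal/mol to +0.7 kcal/mol: this step lies inside that span. A small median move, -0.3 kcal/mol: on a next step of this class computed alike allow for 1.0 kcal/mol around the barrier at B3LYP-D3(BJ)/def2-SVP with the median added: so near the sum came to the barrier at B3LYP-D3(BJ)/def2-TZVP in eight of ten or more of these steps. For this step too the sum came within the allowance: 37.9 kcal/mol, 0.0 kcal/mol from its barrier at B3LYP-D3(BJ)/def2-TZVP. B3LYP-D3(BJ)/def2-TZVP puts this step's barrier too low: on the same geometries ωB97M-V/def2-TZVP gives 45.6 kcal/mol.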